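`C/[N+:7]([CH2-:4])=[CH:8]\C#N.COC[C:9]#[CH:1]>>COC[C:9]1=[CH:1][CH2:4][N:7](C)[C@H:8]1C#N`

`C/[N+:7]([CH2-:4])=[CH:8]\C#N.FC(F)(F)[C:9]#[CH:1]>>C[N:7]1[CH2:4][CH:1]=[C:9](C(F)(F)F)[C@@H:8]1C#N`

One class holds both reactions shown: taken from left to right as drawn, either one is a 1,3-dipolar cycloaddition of an azomethine ylide to an alkyne.

Same in both: the ylide on the left-hand side, with a methylene carbon C4 bearing the formal negative charge, a positively charged N7 with a methyl group on it, and C8 with a cyano group and one hydrogen. A double bond joins that nitrogen to the cyano-bearing carbon. Next to the ylide on the left-hand side stands a terminal alkyne, with C9 triple-bonded to C1 and one hydrogen on C1. The right-hand side of each reaction is one neutral molecule, a five-membered ring of N7, C4, C1, C9 and C8. Two bonds form, C8-C9 and C4-C1, and they close that ring. No bond breaks outright as drawn. C9-C1 is triple on the left-hand side and double on the right-hand side, and the ylide's double bond is a single bond in the ring. The one changed group sits on C9: a methoxymethyl group in the methoxymethyl member, a trifluoromethyl group in the trifluoromethyl member. On both sides of each reaction, then, the group stands directly on an atom whose bonds change.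

Gas phase and electronic energy are common to the four reaction energies; for both members the reaction energy is taken between the separate, relaxed molecules of the two sides, right-hand side less left-hand side; at neither level is a structure relaxed again: reactants and products stand as optimised at B3LYP-D3(BJ)/def2-SVP; reaction energies are ranked with their signs, the more negative being the lower, and not ranked at 1.0 kcal/mol or less apart.

At B3LYP-D3(BJ)/def2-SVP, -75.7 kcal/mol is computed as the reaction energy of the methoxymethyl member, -79.6 kcal/mol as that of the trifluoromethyl member: a difference of 3.9 kcal/mol, and the trifluoromethyl member lies lower.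

For the reaction energy at B3LYP-D3(BJ)/def2-TZVP the calculation returns -68.6 kcal/mol for the methoxymethyl member and -71.9 kcal/mol for the trifluoromethyl member, so that the trifluoromethyl member lies 3.3 kcal/mol lower.

Run the trifluoromethyl member's reaction forwards and the methoxymethyl member's backwards, on paper: the energy of that exchange is the trifluoromethyl member's reaction energy less the methoxymethyl member's.

Putting B3LYP-D3(BJ)/def2-TZVP in place of B3LYP-D3(BJ)/def2-SVP shifts the methoxymethyl member's reaction energy by +7.1 kcal/mol and the trifluoromethyl member's by +7.7 kcal/mol; with its sign, the difference is -3.9 kcal/mol before and -3.3 kcal/mol after the change, 0.6 kcal/mol apart.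

The count for this class covers 545 pairs built from 374 reactions: one reaction energy shifts by 7.3 kcal/mol and a pair's difference by 0.5 kcal/mol (median sizes); in eight pairs out of ten the difference changes by 0.9 kcal/mol at most; a lower member is named at B3LYP-D3(BJ)/def2-SVP in 468 pairs; at B3LYP-D3(BJ)/def2-TZVP that member stays lower in 448, gives way in none, and the call is too close in 20; this pair is part of that count.

Given a further pair from this class, the difference at B3LYP-D3(BJ)/def2-SVP serves as the estimate at B3LYP-D3(BJ)/def2-TZVP, to within 0.9 kcal/mol eight times out of ten; the ranking is kept in 448 of 468 ranked pairs; single reaction energies are shifted at least twice as much, 7.3 kcal/mol against 0.5 kcal/mol in the median; whether either level is right in itself, these counts do not say.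

This pair: a change of 0.6 kcal/mol in the difference, within the 0.9 kcal/mol that covers eight pairs in ten; the ranking is the same both times: the trifluoromethyl member lies lower at B3LYP-D3(BJ)/def2-SVP and at B3LYP-D3(BJ)/def2-TZVP.

How often such an estimate holds was counted on some computed cases of the class; for further cases it may hold less often.

With the geometries unchanged, a better level, ωB97M-V/def2-TZVP, gives reaction energies of -79.7 kcal/mol for the methoxymethyl member and -83.4 kcal/mol for the trifluoromethyl member.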